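`O=[C:2]1[CH:9]=[C:6](C(F)(F)F)[C@@H:3]1OC(F)(F)F`

What has to be known before anything else? What sits on the atoms that react. C3, one end of the bond that must break, carries the trifluoromethoxy group and a hydrogen, and C2, the other end, is the carbonyl carbon. Next to them, C6 bears the trifluoromethyl group and C9 a hydrogen. The step as drawn is `O=[C:2]1[CH:9]=[C:6](C(F)(F)F)[C@@H:3]1OC(F)(F)F>>O=[C:2]=[CH:9]/[C:6](C(F)(F)F)=[CH:3]/OC(F)(F)F`. Which bonds have to change? C2-C3 breaks, C2-C9 rises to a double bond, C6-C3 rises to a double bond, and C9-C6 drops to a single bond. The step drawn here, read from left to right, is an electrocyclic ring opening of a cyclobutenone to a vinylketene.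

What could be said of the energy from the drawing alone? The forecaster reasoned that opening the ring would release energy, while giving up a normal ketone carbonyl for a ketene would cost nearly as much. The reaction should then end close to balance and tip a little uphill. The forecaster expected a barrier set by the stretch and rotation of the breaking bond. The forecaster reasoned that the oxygen on C3 could donate into the developing bond as C3 turned outward. That donation should put the barrier somewhat below that of the unsubstituted ring. The trifluoromethyl group on C6 should have little direct influence on the stretching bond.

How high is the climb? A number needs a stated zero, and here barriers are counted from the reactant at its lowest located minimum; unless something else is named they are given in electronic energy, in the gas phase, at ωB97M-V/def2-TZVP//B3LYP-D3(BJ)/def2-SVP. On that footing the calculation finds a barrier in electronic energy above the reactant at its lowest located minimum at ωB97M-V/def2-TZVP//B3LYP-D3(BJ)/def2-SVP in the gas phase that comes to 25.2 kcal/mol. The blind forecast of 27.0 kcal/mol for the barrier in electronic energy above the reactant at its lowest located minimum at ωB97M-V/def2-TZVP//B3LYP-D3(BJ)/def2-SVP in the gas phase came out 1.8 kcal/mol too high, which counts as a hit.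

Does that number stay put once the molecule vibrates? With zero-point energy included, the saddle point stands at a barrier in electronic energy with zero-point energy above the reactant at its lowest located minimum at ωB97M-V/def2-TZVP//B3LYP-D3(BJ)/def2-SVP in the gas phase that comes to 23.4 kcal/mol. The enthalpy gives a barrier in enthalpy above the reactant at its lowest located minimum at ωB97M-V/def2-TZVP//B3LYP-D3(BJ)/def2-SVP in the gas phase that comes to 23.5 kcal/mol. What of free energy? Here the calculation has a barrier in free energy (harmonic, 1 atm) above the reactant at its lowest located minimum at ωB97M-V/def2-TZVP//B3LYP-D3(BJ)/def2-SVP in the gas phase that comes to 23.1 kcal/mol. The treatment of low modes after Grimme places each vibration's entropy between that of a harmonic oscillator and that of a free rotor, the softer the vibration the closer to the rotor, while zero-point energy and enthalpy stay harmonic. That treatment yields a barrier in free energy (low modes after Grimme, 1 atm) above the reactant at its lowest located minimum at ωB97M-V/def2-TZVP//B3LYP-D3(BJ)/def2-SVP in the gas phase that comes to 23.3 kcal/mol. Does the standard state matter? The harmonic treatment now comes to a barrier in free energy (harmonic, 1 M) above the reactant at its lowest located minimum at ωB97M-V/def2-TZVP//B3LYP-D3(BJ)/def2-SVP in the gas phase that comes to 23.1 kcal/mol. The low-mode treatment comes to a barrier in free energy (low modes after Grimme, 1 M) above the reactant at its lowest located minimum at ωB97M-V/def2-TZVP//B3LYP-D3(BJ)/def2-SVP in the gas phase that comes to 23.3 kcal/mol.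

And what do other levels say on the same geometries? On the geometries optimised at B3LYP-D3(BJ)/def2-SVP, the saddle point's and those of the minima on both sides, the barrier in electronic energy above the reactant at its lowest located minimum in the gas phase comes to 21.9 kcal/mol at B3LYP-D3(BJ)/def2-SVP, 22.5 kcal/mol at B3LYP-D3(BJ)/6-31G(d), 20.6 kcal/mol at B3LYP-D3(BJ)/def2-TZVP, 25.8 kcal/mol at M06-2X/6-31G(d) and 25.2 kcal/mol at ωB97M-V/def2-TZVP. Take three of them in turn. Set against B3LYP-D3(BJ)/def2-SVP, B3LYP-D3(BJ)/6-31G(d)//B3LYP-D3(BJ)/def2-SVP moves the barrier, counted from the reactant at its lowest located minimum, by 0.6 kcal/mol, which counts as about the same, both in electronic energy in the gas phase. Next, set against B3LYP-D3(BJ)/def2-SVP, B3LYP-D3(BJ)/def2-TZVP//B3LYP-D3(BJ)/def2-SVP lowers the barrier, counted from the reactant at its lowest located minimum, by 1.2 kcal/mol, both in electronic energy in the gas phase. Then, set against B3LYP-D3(BJ)/def2-SVP, M06-2X/6-31G(d)//B3LYP-D3(BJ)/def2-SVP raises the barrier, counted from the reactant at its lowest located minimum, by 3.9 kcal/mol, both in electronic energy in the gas phase.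

Where does the step lead? The path ends with a -2.2 kcal/mol reaction energy in electronic energy between the minima at the two ends of the path at ωB97M-V/def2-TZVP//B3LYP-D3(BJ)/def2-SVP in the gas phase. The geometry's own level gives a -5.0 kcal/mol reaction energy in electronic energy between the minima at the two ends of the path at B3LYP-D3(BJ)/def2-SVP in the gas phase. The separated molecules show a -2.5 kcal/mol reaction energy in electronic energy between the separate, relaxed molecules of the two sides at ωB97M-V/def2-TZVP//B3LYP-D3(BJ)/def2-SVP in the gas phase. The blind forecast of 2.0 kcal/mol for the reaction energy in electronic energy between the separate, relaxed molecules of the two sides at ωB97M-V/def2-TZVP//B3LYP-D3(BJ)/def2-SVP in the gas phase came out 4.5 kcal/mol too high.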